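In `CC(C)(C)O/[CH:6]=[CH:9]\[O:4][CH2:8][CH:7]=[CH2:1]>>CC(C)(C)O[C@@H:6]([CH2:1][CH:7]=[CH2:8])[CH:9]=[O:4]`, one bond has to be made: C6-C1 forms. One bond has to be broken: O4-C8 breaks. As drawn, from left to right, this step is a Claisen-type [3,3]-sigmatropic rearrangement of an allyl vinyl or allyl aryl ether, sulfide or amine.

The reactant is an open chain with two ether oxygens. Reading it from the left, a tert-butoxy group is attached through its oxygen to C6, and C6 also carries one hydrogen. C6 is double-bonded to C9, which carries one hydrogen and O4. As drawn, the tert-butoxy oxygen and O4 stand on the same side of that double bond. O4 is joined to C8, a methylene carbon, and C8 is joined to C7, which carries one hydrogen. C7 is double-bonded to C1, a methylene end. The reacting atoms are the six in the run C6, C9, O4, C8, C7, C1, and the two ends of that run, C6 and C1, are the atoms that become linked. With O4-C8 broken, O4 stays on C9 and C8 stays on C7. Four bonds change their order in the same step: C9-O4 rises to a double bond, C8-C7 rises to a double bond, C6-C9 drops to a single bond and C7-C1 drops to a single bond. At the saddle point the six reacting atoms form a ring with a chair shape. New in the product are the C6-C1 bond and an aldehyde group, made up of C9 and O4, on C6. C6 now bears four different groups: hydrogen, tert-butoxy, the aldehyde group and the chain through C1, and it is drawn as one stereoisomer. C8 is now a methylene end.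

Both barriers are electronic energies in the gas phase, counted from the reactant at its lowest located minimum, on geometries from B3LYP-D3(BJ)/def2-SVP. From B3LYP-D3(BJ)/def2-SVP to ωB97M-V/def2-TZVP this step's barrier goes from 24.5 kcal/mol to 30.3 kcal/mol: by +5.8 kcal/mol. Eight of ten of the 2,091 steps of its class computed alike show a move between +4.8 kcal/mol and +7.6 kcal/mol, with a median of +6.1 kcal/mol: this step lies inside that span. In eight of ten or more of these steps the class's median, added to the barrier at B3LYP-D3(BJ)/def2-SVP, gave the barrier at ωB97M-V/def2-TZVP to within 1.5 kcal/mol: on a next step of the class computed alike allow for that much. On this step itself 24.5 kcal/mol with the median added gives 30.6 kcal/mol, 0.3 kcal/mol from the 30.3 kcal/mol at ωB97M-V/def2-TZVP: within that allowance.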